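Student: How high is the barrier when `N[CH:3]1C[CH:8]1[NH2:5]` adds to `[CH2:9]=[NH:4]`, and what does the saddle point look like?

Tutor: Let me begin with somebody who had only the drawings and no numbers. On seeing the structures, the forecaster pictured a cycle made of H5, N5, C8, C3, C9 and N4, with the three-membered ring opening inside it. The forecaster reasoned that the lone pair on N5 would push electron density into the cleaving ring bond. It reasoned too that the amino group on C3 would do nothing to steady negative charge gathering there. The forecaster judged the imine carbon C9 to be only a moderate electrophile without acid to help it. To the forecaster, cleaving a carbon-carbon bond of the small ring was a demanding act, so the barrier was expected to be set by that demand, with a slight easing from the attraction between the two partners. For the geometry, the forecaster expected C3-C8 to be substantially stretched from an ordinary single bond, and it expected C3-C9 to be a long contact. The forecaster weighed an expected release of energy against that stretch of the ring bond, and it judged that the transition state would be central.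

Before the numbers, here is what the drawings themselves say. The labelled reaction is `N[CH:3]1C[CH:8]1[NH2:5].[NH:4]=[CH2:9]>>[H]/[N:5]=[CH:8]/C[CH:3](N)[CH2:9][NH2:4]`. In the reactant C3 and C8 are neighbours in a three-membered carbon ring, each bearing an amino group, and H5 sits on N5. In the product, `[H]/[N:5]=[CH:8]/C[CH:3](N)[CH2:9][NH2:4]`, the small ring is gone. C3-C9 forms and N4-H5 forms. C3-C8 breaks and N5-H5 breaks. C8-N5 rises to a double bond, and C9-N4 drops to a single bond. At the transition state the reacting atoms form a ring of six atoms.

The RGD1 data set gives the saddle point and the energies: electronic energies at B3LYP-D3/TZVP in the gas phase, each side as the set optimised it, each molecule on its own. Ours, on the set's geometries, are the bond orders (Wiberg, IAO basis) and the IAO charges, at B3LYP-D3(BJ)/def2-SVP. The set assigned the saddle point to this reaction with a trained classifier, and it reports no path followed from it at a DFT level.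

Take the new carbon-carbon contact to begin with. The optimised saddle point has C3-C9 at 2.28 Å at the transition state. On that distance: the forecast of 2.20 Å for C3-C9 came out 0.08 Å too short, which counts as a hit. The ring bond comes next, and the same structure shows C3-C8 at 2.12 Å. The forecast of 2.00 Å for C3-C8 came out 0.12 Å too short, which counts as a hit. For the hydrogen, the geometry has N5-H5 at 1.14 Å and N4-H5 at 1.50 Å.

Lengths alone do not tell how much bonding is present, and the bond orders speak to that. Among the two breaking bonds, the bond order of C3-C8 at the transition state, 0.34, is smaller than that of N5-H5, 0.61. Among the two forming bonds, the bond order of N4-H5 at the transition state, 0.29, is smaller than that of C3-C9, 0.37. The two carbon-nitrogen bonds appear as C8-N5 with a bond order of 1.39 at the transition state and C9-N4 with a bond order of 1.54. Expressed as shares of each bond's change, C3-C8 has made 64% of its change in bond order, and C3-C9 has made 38% of its change in bond order. For the two bonds to hydrogen, N5-H5 has made 35% of its change in bond order, and N4-H5 has made 33% of its change in bond order. On average the four forming and breaking bonds stand at 42% of their change in bond order. As to where the saddle point stands between the two sides, the blind forecast that the transition state would be central holds: the saddle point is central.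

Now your question about the energies. Between reactants and product the calculation finds a reaction energy of -36.9 kcal/mol. For the way back there is a 71.4 kcal/mol reverse barrier above the product. In the forward direction the computed result is a barrier of 34.4 kcal/mol above the separate reactants. Set against that figure, the blind forecast of 33.0 kcal/mol for the barrier came out 1.4 kcal/mol too low, which counts as a hit. A second calculation, at the more reliable ωB97M-V/def2-TZVP//B3LYP-D3(BJ)/def2-SVP and with each molecule at its lowest located minimum, gives this step a forward barrier of 46.2 kcal/mol.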